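`CC(C)[C:1]#[N+:9][O-:4].C/[CH:6]=[CH:5]/C=O>>CC(C)[C:1]1=[N:9][O:4][C@@H:5](C=O)[C@@H:6]1C`

`CC(C)[C:1]#[N+:9][O-:4].CO/[CH:5]=[CH:6]/C>>CO[C@@H:5]1[O:4][N:9]=[C:1](C(C)C)[C@H:6]1C`

Each of the two reactions drawn here, read from left to right, is a 1,3-dipolar cycloaddition of a nitrile oxide to an alkene.

Both reactions start from the same nitrile oxide, `CC(C)[C:1]#[N+:9][O-:4]`, in which C1 carries an isopropyl group and is triple-bonded to N9, and N9, formally positive, is bonded to O4, formally negative. Both alkenes also share a common frame: C5 is double-bonded to C6, C6 carries a methyl group, and the substituents on C5 and C6 are drawn trans across the double bond. In each reaction two new bonds form: C1-C6 closes between the nitrile oxide carbon and the alkene carbon bearing the methyl group, and O4-C5 closes between the nitrile oxide oxygen and the other alkene carbon. C6-C5 drops to a single bond and C1-N9 goes from a triple to a double bond; no two bonded atoms are parted. The one group that is changed stands on C5, an atom that gains a bond: in the formyl member, `C/[CH:6]=[CH:5]/C=O`, C5 carries a formyl group, joined through its carbon, and in the methoxy member, `C/[CH:6]=[CH:5]/OC`, a methoxy group, joined through its oxygen. The products, `CC(C)[C:1]1=[N:9][O:4][C@@H:5](C=O)[C@@H:6]1C` and `CO[C@@H:5]1[O:4][N:9]=[C:1](C(C)C)[C@H:6]1C`, are neutral isoxazolines, each with a ring of five atoms running C1, N9, O4, C5, C6. The isopropyl group stays on C1, the methyl group on C6, and the changed group on C5.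

For either member a barrier is the height above the separated molecules; a gap is called only where it is larger than 1.0 kcal/mol; both media are asked on one set of geometries, optimised in the gas phase; electronic energy and the level B3LYP-D3(BJ)/def2-SVP hold for every barrier here.

In the gas phase one finds a barrier of 6.7 kcal/mol for the formyl member and of 8.0 kcal/mol for the methoxy member; the formyl member's is the lower by 1.3 kcal/mol.

The barriers in a conductor-like polarizable continuum model of toluene are 8.2 kcal/mol for the formyl member and 8.9 kcal/mol for the methoxy member, a gap of 0.7 kcal/mol: too close to call.

Between the gas phase and the conductor-like model of toluene the two barriers move by +1.5 kcal/mol (the formyl member) and +0.9 kcal/mol (the methoxy member); the gap, the methoxy member's barrier less the formyl member's, goes from +1.3 kcal/mol to +0.7 kcal/mol: a move of 0.6 kcal/mol.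

Across 781 counted pairs of 884 reactions in this class, the same change of medium moves a barrier by 0.9 kcal/mol in the median and a pair's gap by 0.2 kcal/mol, sizes without sign; eight of ten gaps move by 0.4 kcal/mol or less; 445 of the pairs have a gap that is called in the gas phase: in the conductor-like model of toluene the order is kept in 420 of these, turned round in none and too close to call in 25; this pair is one of those counted.

If a further pair of this class is in question, what the gap is in the gas phase serves as the estimate in the conductor-like model of toluene, and 0.4 kcal/mol is what eight of ten keep within; the barriers themselves move at least twice as far: 0.9 kcal/mol in the median against 0.2 kcal/mol; none of these numbers says how accurate the continuum model is.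

Worked on this pair: a move of 0.6 kcal/mol, beyond the 0.4 kcal/mol that eight of ten keep; and the order that is called in the gas phase cannot be called in the conductor-like model of toluene.

How often such an estimate holds was counted on some computed cases of the class; for further cases it may hold less often.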